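`Fc1ccccc1[C@@H:7]1[CH2:3][C:9](c2ccccc2)=[N:1]1`

I start with what hangs on the ring. The starting material is a four-membered ring of three carbons and one nitrogen. C7 is bonded to N1 and carries one hydrogen and a fluorophenyl group, with the fluorine next to the point of attachment. C9 carries a phenyl group and the double bond to N1. C3 is a methylene between C7 and C9.

The step as drawn is `Fc1ccccc1[C@@H:7]1[CH2:3][C:9](c2ccccc2)=[N:1]1>>Fc1ccccc1/[CH:7]=[N:1]/[C:9](c1ccccc1)=[CH2:3]`. The step drawn here, read from left to right, is a four-electron ring opening of a 1-azetine.

Reading the bonds off the two sides, C3-C7 breaks. C3-C9 rises to a double bond, N1-C7 rises to a double bond, and C9-N1 drops to a single bond. In the product, the fluorophenyl group is on a carbon double-bonded to N1, and the phenyl group is on a carbon that carries a terminal methylene.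

How high is the barrier to this change? How far does the number move when the energy is worked out differently on the same structures, or when a solvent is put around the molecule? And where does the step end, relative to its start?

For the energies in this account, barriers are counted from the reactant at its lowest located minimum; unless something else is named they are given in electronic energy, in the gas phase, at ωB97M-V/def2-TZVP//B3LYP-D3(BJ)/def2-SVP. The calculation gives the step a barrier of 32.1 kcal/mol in electronic energy above the reactant at its lowest located minimum at ωB97M-V/def2-TZVP//B3LYP-D3(BJ)/def2-SVP in the gas phase.

What happens when only the energy method changes? With the saddle point and the minima on both sides kept as optimised at B3LYP-D3(BJ)/def2-SVP, the barrier in electronic energy above the reactant at its lowest located minimum in the gas phase comes to 27.8 kcal/mol at B3LYP-D3(BJ)/def2-SVP, 28.1 kcal/mol at B3LYP/6-31G(d), 31.4 kcal/mol at M06-2X/6-311+G(d,p), 32.4 kcal/mol at M06-2X/6-31G(d) and 32.1 kcal/mol at ωB97M-V/def2-TZVP. Each of these can be set against the number from the method that produced the geometries. Taking them in turn, set against B3LYP-D3(BJ)/def2-SVP, B3LYP/6-31G(d)//B3LYP-D3(BJ)/def2-SVP moves the barrier, counted from the reactant at its lowest located minimum, by 0.3 kcal/mol, which counts as about the same, both in electronic energy in the gas phase. Next, set against B3LYP-D3(BJ)/def2-SVP, M06-2X/6-311+G(d,p)//B3LYP-D3(BJ)/def2-SVP raises the barrier, counted from the reactant at its lowest located minimum, by 3.6 kcal/mol, both in electronic energy in the gas phase. The third comparison runs the same way: set against B3LYP-D3(BJ)/def2-SVP, M06-2X/6-31G(d)//B3LYP-D3(BJ)/def2-SVP raises the barrier, counted from the reactant at its lowest located minimum, by 4.6 kcal/mol, both in electronic energy in the gas phase.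

Then come the surroundings, with one solvent at a time. Going from the gas phase to a conductor-like polarizable continuum model of acetonitrile at B3LYP-D3(BJ)/def2-SVP, in electronic energy, moves the barrier, counted from the reactant at its lowest located minimum, by 0.3 kcal/mol, which counts as about the same. Staying with that solvent, going from the gas phase to the SMD (solvation model based on density) continuum model of acetonitrile at B3LYP-D3(BJ)/def2-SVP, in electronic energy, raises the barrier, counted from the reactant at its lowest located minimum, by 1.2 kcal/mol. Turning to the other solvent, going from the gas phase to a conductor-like polarizable continuum model of toluene at B3LYP-D3(BJ)/def2-SVP, in electronic energy, moves the barrier, counted from the reactant at its lowest located minimum, by 0.2 kcal/mol, which counts as about the same. The last comparison is this: going from the gas phase to the SMD (solvation model based on density) continuum model of toluene at B3LYP-D3(BJ)/def2-SVP, in electronic energy, moves the barrier, counted from the reactant at its lowest located minimum, by 0.9 kcal/mol, which counts as about the same.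

That leaves the question of where the step leads. The step has a reaction energy of -6.7 kcal/mol in electronic energy between the minima at the two ends of the path at B3LYP-D3(BJ)/def2-SVP in the gas phase. The step also has a reaction energy of -1.1 kcal/mol in electronic energy between the minima at the two ends of the path at ωB97M-V/def2-TZVP//B3LYP-D3(BJ)/def2-SVP in the gas phase.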